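Which bonds change in this azide, and what barrier goes with the step?

Start with the groups on the reacting atoms in `CC(=O)O/[CH:5]=[CH:4]/[CH2:2][N:9]=[N+:8]=[N-:3]>>CC(=O)O[C@H:5]([CH:4]=[CH2:2])[N:3]=[N+:8]=[N-:9]`: C5 carries the acetoxy group through its ester oxygen, along with one hydrogen; its neighbour C4 carries one hydrogen; C2 is a methylene carbon and carries the azide through N9. As drawn, from left to right, this step is a [3,3]-sigmatropic shift of an allylic azide (Winstein rearrangement).

Now take the reactant `CC(=O)O/[CH:5]=[CH:4]/[CH2:2][N:9]=[N+:8]=[N-:3]` along its chain. The three carbons run C5, C4, C2, with the double bond drawn between C5 and C4 and the acetoxy group trans to the methylene carbon across it. The azide is a chain of three nitrogens: N9 is bonded to C2, N8 stands in the middle with the formal positive charge, and N3 stands at the free end with the formal negative charge.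

The step joins that free end to the acetoxy-bearing carbon: N3-C5 forms as a new bond, and N9-C2 breaks. Those are the only two bonds that form or break as drawn. In the carbon chain, C2-C4 rises to a double bond and C4-C5 drops to a single bond. Both nitrogen-nitrogen links are drawn as double bonds on each side of the arrow. The acetoxy group keeps its drawn bonds throughout.

What is new in the product `[CH2:2]=[CH:4][C@H:5]([N:3]=[N+:8]=[N-:9])OC(C)=O` is a vinyl group made of C4 and C2, with C2 as its terminal methylene, and a saturated stereocentre at C5 that bears hydrogen, the acetoxy oxygen, C4 and N3. The azide is attached through N3, and the formal negative charge stands on N9 at its free end.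

The geometries come from B3LYP-D3(BJ)/def2-SVP; the barriers, electronic energies in the gas phase, count from the reactant at its lowest located minimum. The barrier of this step: 26.3 kcal/mol at B3LYP/def2-SVP; 23.8 kcal/mol at B3LYP-D3(BJ)/def2-SVP; the move, -2.5 kcal/mol. That move has a median of -2.7 kcal/mol in its class (46 steps computed alike) and runs from -2.9 kcal/mol to -2.3 kcal/mol in eight of ten: this step lies inside that span. A next step of this class computed alike: its barrier at B3LYP/def2-SVP plus the class's median, give or take 0.4 kcal/mol, is what to expect at B3LYP-D3(BJ)/def2-SVP: it held in eight of ten or more of these steps. This step's own sum, 23.6 kcal/mol, misses its barrier at B3LYP-D3(BJ)/def2-SVP by 0.2 kcal/mol: within the allowance; without the median added the miss is 2.5 kcal/mol; this step is one of the 46 steps counted.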